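Let us put the step on the board and read it slowly: `Fc1cccc([N:6]=[N+:7]=[N-:2])c1.CO/[CH:4]=[CH:5]/C#N>>CO[C@@H:4]1[N:6](c2cccc(F)c2)[N:7]=[N:2][C@H:5]1C#N`. On the left we have an azide chain of three nitrogens. N6 carries a benzene ring with a fluorine in the meta position, N7 stands in the middle of the chain, and N2 is the open end. In the other partner, C4 and C5 are joined by a double bond; C4 carries the methoxy group and C5 carries the cyano group. On the right, N6-C4 and N2-C5 are the two new bonds, so the aryl-bearing nitrogen sits on the methoxy carbon and the end nitrogen sits on the cyano carbon. The product holds a ring of five atoms: C4, N6, N7, N2 and C5. In the drawing, C4-C5 drops to a single bond, and so does N6-N7.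

The step drawn here, read from left to right, is a 1,3-dipolar cycloaddition of an azide to an alkene.

Now we ask how high the barrier of this step is, and we notice that the question has parts. From which point on the path do we count? Which method supplies the energies? What happens to the number once a continuum medium surrounds the molecules?

We fix our convention now: unless the sentence names something else, read every energy as electronic energy at ωB97M-V/def2-TZVP on geometries from B3LYP-D3(BJ)/def2-SVP in the gas phase and every barrier as measured from the separated molecules. For this step the calculation finds a barrier of 21.7 kcal/mol in electronic energy above the separated molecules at ωB97M-V/def2-TZVP//B3LYP-D3(BJ)/def2-SVP in the gas phase.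

Let us turn to the starting point of the count. The two partners can also sit together in a complex, and that minimum at the reactant end of the path is a starting point of its own. From there, the same saddle point carries a barrier of 27.5 kcal/mol in electronic energy above the complex of the two partners at ωB97M-V/def2-TZVP//B3LYP-D3(BJ)/def2-SVP in the gas phase. We can put the same question to the method that produced the geometries. Counted from the complex of the two partners the barrier in electronic energy at B3LYP-D3(BJ)/def2-SVP in the gas phase is 7.5 kcal/mol higher than counted from the separated molecules. Keep basis-set superposition in mind: with a double-zeta basis, partners that sit close use each other's basis functions, so the complex and the saddle point both come out a few kcal/mol too low relative to the separated molecules.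

Next we turn to the method. The structures stay where they are, and we ask what each method makes of them. With the saddle point and the minima on both sides kept as optimised at B3LYP-D3(BJ)/def2-SVP, the barrier in electronic energy above the separated molecules in the gas phase comes to 15.8 kcal/mol at B3LYP-D3(BJ)/def2-SVP, 15.5 kcal/mol at PBE0-D3(BJ)/def2-SVP, 21.0 kcal/mol at ωB97X-D/6-311+G(d,p) and 21.7 kcal/mol at ωB97M-V/def2-TZVP. What does each shift look like against the method of the geometries? With B3LYP-D3(BJ)/def2-SVP as the reference, PBE0-D3(BJ)/def2-SVP//B3LYP-D3(BJ)/def2-SVP moves the barrier, counted from the separated molecules, by no more than 0.3 kcal/mol, in electronic energy in the gas phase: the two values count as about the same. For the range-separated functional on the triple-zeta-type basis, with B3LYP-D3(BJ)/def2-SVP as the reference, ωB97X-D/6-311+G(d,p)//B3LYP-D3(BJ)/def2-SVP gives a barrier, counted from the separated molecules, that is 5.2 kcal/mol higher, in electronic energy in the gas phase.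

Last comes the surrounding medium, and we take the models one at a time. The barrier, counted from the separated molecules, rises by 1.1 kcal/mol on the way from the gas phase into a conductor-like polarizable continuum model of acetonitrile, at B3LYP-D3(BJ)/def2-SVP, in electronic energy. With the other model of that solvent, the barrier, counted from the separated molecules, moves by 0.5 kcal/mol on the way from the gas phase into the SMD (solvation model based on density) continuum model of acetonitrile, at B3LYP-D3(BJ)/def2-SVP, in electronic energy: the two values count as about the same. Now we change the solvent. The barrier, counted from the separated molecules, moves by 0.6 kcal/mol on the way from the gas phase into a conductor-like polarizable continuum model of toluene, at B3LYP-D3(BJ)/def2-SVP, in electronic energy: the two values count as about the same. With its other model, the barrier, counted from the separated molecules, moves by 0.6 kcal/mol on the way from the gas phase into the SMD (solvation model based on density) continuum model of toluene, at B3LYP-D3(BJ)/def2-SVP, in electronic energy: the two values count as about the same.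

Where does the step lead once the ring has closed?

The step shows a -17.3 kcal/mol reaction energy in electronic energy between the minima at the two ends of the path at ωB97M-V/def2-TZVP//B3LYP-D3(BJ)/def2-SVP in the gas phase. The calculation also gives a -10.7 kcal/mol reaction energy in electronic energy between the minima at the two ends of the path at B3LYP-D3(BJ)/def2-SVP in the gas phase.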